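What happens in this step, `c1ccc(-[c:7]2[n:4][cH:6][cH:10][n:2][n:9]2)cc1.CS[CH:8]=[CH2:1]>>CS[C@H:8]1[C@@H:10]2[CH:6]=[N:4][C@@:7](c3ccccc3)([N:9]=[N:2]2)[CH2:1]1`, and how far along are the new bonds when the system stands at the top of the climb?

The forecaster reasoned from the two drawn molecules that the phenyl-bearing ring should be the electron-poor component and that the sulfur-bearing alkene should be the electron-rich one. The step drawn here, read from left to right, is a Diels-Alder reaction of an azine with an alkene. Partner A is `c1ccc(-[c:7]2[n:4][cH:6][cH:10][n:2][n:9]2)cc1`, which bears N2, N4, C6, C7, N9 and C10, and partner B is `[CH2:1]=[CH:8]SC`, which bears C1 and C8.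

Take the drawing slowly, atom by atom. The ring of partner A has six atoms. C7 carries the phenyl group and has N4 and N9 as neighbours, while C10 has C6 and N2 as neighbours. The methylthio group stands on C8, and C1 is the terminal carbon of the alkene. Two bonds form, C7-C1 and C10-C8. C7 and C10 stand opposite each other in the ring, so the two carbons of partner B link these atoms, leaving N4 and C6 on one bridge and N9 and N2 on another. In the product, `CS[C@@H:8]1[CH2:1][C@@:7]2(c3ccccc3)[N:4]=[CH:6][C@@H:10]1[N:2]=[N:9]2`, N9-N2 and N4-C6 are drawn as double bonds, and C1-C8 has dropped from a double to a single bond.

The forecaster judged C7 to be the most electron-poor ring carbon because it sits between two nitrogens and carries the phenyl group. C10 should be less so, with one nitrogen and one carbon as neighbours. The forecaster reasoned that the methylthio group should push electron density onto C1, which would make C1 the nucleophilic end of the alkene. C7-C1 should then be the shorter of the two new bonds at the transition state, and C10-C8 should be clearly the longer. The forecaster concluded that the transition state would be early, with both forming bonds still long. The forecaster judged the phenyl-bearing ring to be only mildly activated and the alkene to be a decent donor, and it inferred a figure for the barrier from those two judgements.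

Now to the calculation, one item at a time, starting with the two new bonds. The optimised saddle point has a C7-C1 distance of 2.03 Å at the transition state. The forecast of 2.12 Å for C7-C1 is 0.09 Å longer than the calculated value and counts as a hit. The other new bond comes in with a C10-C8 distance of 2.16 Å. For this distance, the forecast of 2.55 Å for C10-C8 is 0.39 Å longer than the calculated value. The path ends with a C7-C1 distance of 1.57 Å at the product end of the path and a C10-C8 distance of 1.57 Å.

How far have the bonds come at the saddle point? By bond order is meant the Wiberg bond order in the IAO basis, by charge the IAO charge, at B3LYP-D3(BJ)/def2-SVP. The two forming bonds show a bond order of 0.47 for C7-C1 at the transition state and a bond order of 0.39 for C10-C8. C7-C1 has covered 51% of the way to its product bond order, and C10-C8 has covered 42% of the way to its product bond order. On average the two forming bonds stand at 46% of their change in bond order. Within the ring of partner A, the same structure has a bond order of 1.66 for N9-N2 and a bond order of 1.65 for N4-C6. Along the path the bonds change in one stage. On where the saddle point stands along the path, the blind forecast that the transition state would be early does not hold: this is a central transition state.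

That leaves the energy. Unless something else is named, an energy here is an electronic energy at ωB97M-V/def2-TZVP on geometries from B3LYP-D3(BJ)/def2-SVP in the gas phase, and a barrier is counted from the separated molecules. Between the partners, the gap from the HOMO of partner B to the LUMO of partner A at B3LYP-D3(BJ)/def2-SVP, 3.7 eV, is smaller than the gap from the HOMO of partner A to the LUMO of partner B at B3LYP-D3(BJ)/def2-SVP, 6.7 eV. Across the whole step the calculation has a reaction energy of -13.2 kcal/mol in electronic energy between the separate, relaxed molecules of the two sides at ωB97M-V/def2-TZVP//B3LYP-D3(BJ)/def2-SVP in the gas phase.

And how high is the climb? Keeping the structures of the saddle point and of the minima on both sides as B3LYP-D3(BJ)/def2-SVP gave them, the barrier in electronic energy above the separated molecules in the gas phase is 18.8 kcal/mol at B3LYP-D3(BJ)/def2-SVP, 22.9 kcal/mol at B3LYP-D3(BJ)/def2-TZVP, 18.1 kcal/mol at PBE0-D3(BJ)/def2-TZVP, 25.1 kcal/mol at ωB97X-D/def2-TZVP and 21.8 kcal/mol at ωB97M-V/def2-TZVP. The blind forecast of 21.0 kcal/mol for the barrier in electronic energy above the separated molecules at ωB97M-V/def2-TZVP//B3LYP-D3(BJ)/def2-SVP in the gas phase lies 0.8 kcal/mol under the calculated value and counts as a hit.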